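The bonds to be made and broken carry their atom labels in the reaction as drawn: `CNC(=O)[C:3](/[CH:8]=[CH:6]\[CH:5]=[CH2:9])=[CH2:2]>>CNC(=O)[C:3]1=[CH:8][CH:6]=[CH:5][CH2:9][CH2:2]1`. C9-C2 forms, and it is the one new bond. No bond breaks outright. Instead, the double bonds of the open chain move. C3-C2 drops to a single bond. C6-C8 drops to a single bond. C9-C5 drops to a single bond. Two links drawn single take their place: C8-C3 rises to a double bond, and C5-C6 rises to a double bond.

Read the starting material as a chain of six carbons. C2 is a terminal methylene on C3, and C3 also carries the amide group, whose nitrogen bears a methyl group. From C3 the chain runs through C8, C6 and C5 to a second terminal methylene, C9. That gives three double bonds in a row, each separated from the next by one single bond. The middle one, between C8 and C6, is drawn cis, with C3 and C5 on the same side of it. The two methylene ends, C2 and C9, are the atoms that have to find each other.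

The amide group has no bond on the list of changes, and no atom comes or goes, so the product has the same atoms as the starting material. The product, `CNC(=O)[C:3]1=[CH:8][CH:6]=[CH:5][CH2:9][CH2:2]1`, is a six-membered ring of C2, C3, C8, C6, C5 and C9, with two double bonds, one from C3 to C8 and one from C5 to C6, and with C2 and C9 as neighbouring methylene carbons. The amide group stays on C3, now a ring carbon. How high is the barrier to this ring closure?

Energies are electronic, at B3LYP-D3(BJ)/def2-SVP; the barrier is counted from the minimum at the reactant end of the path; each number in a solvent rests on single points at the gas-phase geometries and is set against the gas phase; 0.5 kcal/mol or less counts as about the same. The calculation gives this ring closure a barrier of 18.5 kcal/mol in the gas phase. For acetonitrile, the conductor-like model lowers the barrier by 0.8 kcal/mol; SMD lowers it by 1.3 kcal/mol. For toluene, the conductor-like model lowers the barrier by 0.4 kcal/mol; SMD lowers it by 0.8 kcal/mol: the first counts as about the same as in the gas phase. Between the two solvents in the conductor-like model the barrier differs by 0.4 kcal/mol, which counts as about the same. By charge is meant the IAO charge. The labelled atoms are the six carbons of the chain as drawn, C2, C3, C8, C6, C5 and C9: C9-C2 forms, C3-C2 drops to a single bond, C6-C8 drops to a single bond, C9-C5 drops to a single bond, C8-C3 rises to a double bond and C5-C6 rises to a double bond. At the transition state the labelled atoms bear about as much charge, signs aside, as at the reactant end of the path. Take 100 steps computed alike whose labelled atoms bear about as much charge, signs aside, at the transition state: acetonitrile in the conductor-like model lowers the barrier in 48 of them, leaves it about the same in 35 and raises it in 17; this step is among the 48 with the lower barrier; in SMD acetonitrile lowers this step's barrier.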